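The forecaster could see the two structures and which bonds change, and nothing else of substance. Hidden from it: every energy, length and bond order of the calculation. The step as drawn: `[cH:2]1[c:5]([O:7][C:1](C)(C)[CH:4]=[CH2:8])[c:10](S[C@@H](C)C(=O)O)cc(O)[c:11]1C[C@]1(C)[C@@H](C)CC[C@]2(C)C(C)=CCC[C@H]21>>C[C@H]1CC[C@]2([C@@H](CCC=C2C)[C@@]1(C[C:11]1[C@@H:2]([C:5](=[O:7])[C:10](S[C@@H](C)C(=O)O)=CC=1O)[CH2:8][CH:4]=[C:1](C)C)C)C`.

In kind, the step is a Claisen shift of an allyl aryl ether.

Reading the drawing for myself. In the reactant, O7 links the ring carbon C5 to C1, and C1 carries two methyl groups plus the vinyl unit made of C4 and C8. C2 is a ring carbon next to C5 and bears a hydrogen. C10, the other neighbour of C5, bears the sulfur with its acid side chain. C11, next to C2, bears the methylene that ties the ring to the bicyclic part. In the product, C8-C2 forms and C1-O7 breaks. O7-C5 turns into a double bond, which makes C5 a ketone carbon. C4-C1 turns into a double bond and C8-C4 falls to a single bond.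

The forecaster reasoned that losing the benzene ring in the product would make the step costly. It reasoned that the two methyl groups on C1 should offset some of this. It expected them to stabilise the partial positive charge on the allyl fragment as C1-O7 stretched. The forecaster thought the tertiary carbon-oxygen bond would be weakened too. The forecaster thought the hydroxyl group and the sulfur would help the attack at C2. It expected a small penalty from the group on C11, since the incoming methylene should be small. The forecaster concluded that the barrier would lie under that of an ether with no methyl groups on C1. It pictured a loose, dissociative transition state. C1-O7 should be stretched past a normal single bond. C8-C2 should be the longer of the two, with carbon-carbon bonding at an early stage.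

Now the calculation.

The energies and geometries were produced by a neural network potential, OrbMol v2.

Barriers start from the path's first minimum, in gas-phase electronic energy, where nothing else is named.

How high is the step? The calculation shows a barrier that comes to 34.2 kcal/mol. The blind forecast of 30.0 kcal/mol for the barrier lies 4.2 kcal/mol under the calculated value. The energy balance of the step is an 8.1 kcal/mol reaction energy between the minima at either end. The path started from a single initial conformer.

Next, the bonds at the saddle point. GFN2-xTB provided the bond orders, of Wiberg's kind. The two bonds that form and break show a C8-C2 bond order of 0.33 at the saddle point and a C1-O7 bond order of 0.25. The allyl unit has a C4-C1 bond order of 1.40 and a C8-C4 bond order of 1.48. The oxygen carries an O7-C5 bond order of 1.45. The ring around C5 and C2 has a C5-C2 bond order of 1.18, a C2-C11 bond order of 1.26 and a C5-C10 bond order of 1.16.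

And the two lengths? The reactant has C1-O7 at 1.45 Å at the reactant end of the path, and the saddle point has C1-O7 of length 2.14 Å at the saddle. The guess of 2.25 Å for C1-O7 is 0.11 Å longer than the calculated value. On the carbon-carbon side, the product has C8-C2 at 1.57 Å at the product end of the path, and the saddle point has C8-C2 at 2.17 Å in the transition state. The forecast of 2.40 Å for C8-C2 is 0.23 Å longer than the calculated value. The potential approximates ωB97M-V with def2-TZVPD. A fit to DFT on like steps lowered the energy of the saddle point by three tenths of a kcal/mol.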